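Notes to self on this step, as drawn: `CC(=O)/[CH:9]=[CH:4]/[CH2:3][O:7][C:1](C(Cl)(Cl)Cl)=[NH:6]>>CC(=O)[C@@H:9]([CH:4]=[CH2:3])[NH:6][C:1](C(Cl)(Cl)Cl)=[O:7]`. Groups first. C9 carries the acetyl group and is double-bonded to C4. C3 is a methylene end bonded to C4 and to O7. C1 sits between O7 and N6 and carries the trichloromethyl group, with the double bond to N6. So the acetyl group stands on the carbon that N6 must reach, and the trichloromethyl group stands on the carbon between the two heteroatoms.

The step drawn here, read from left to right, is a [3,3]-sigmatropic rearrangement of an allylic imidate to an amide (the Overman type).

From the drawing, N6-C9 forms and O7-C3 breaks. Meanwhile C1-O7 rises to a double bond, N6-C1 drops to a single bond, C3-C4 rises to a double bond and C4-C9 drops to a single bond.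

The forecaster reasoned that the step passes through one transition state with no intermediate, in one stage. The forecaster argued that the trichloromethyl group would make N6 a weaker nucleophile and O7 a better leaving atom. It concluded that O7-C3 should change before N6-C9. The forecaster reasoned that trading the carbon-nitrogen double bond and carbon-oxygen single bond for a carbon-oxygen double bond and a carbon-nitrogen single bond would make the step strongly downhill. It concluded that the transition state should be central. The barrier was thought to be typical of thermally accessible shifts, and the forecaster reasoned that taking the acetyl group out of conjugation should raise it somewhat.

Conventions for these notes: here the level is B3LYP-D3(BJ)/def2-SVP in the gas phase, energies are told in electronic energy and a barrier is measured from the minimum at the reactant end of the path, save where something else is named. Also, by bond order is meant the Wiberg bond order in the IAO basis.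

The blind forecast that the path would run in one stage holds: the path has a single stage. In the calculation the reacting atoms form a ring of six atoms at the transition state, and its shape is a chair. Where does the transition state lie? The transition state comes at 41% of the stretch of the path in which the bonds change. For N6-C9 and O7-C3, the saddle point is the place to look: the point at 41% of the stretch of the path in which the bonds change has an electronic energy at B3LYP-D3(BJ)/def2-SVP in the gas phase of 29.9 kcal/mol above the minimum at the reactant end of the path, with 2.19 Å for N6-C9 (bond order 0.29), 2.00 Å for O7-C3 (0.36). The blind forecast that the transition state would be central holds: judged by how far the bond changes have come at the transition state, 45% on average (under 40% early, over 60% late), the transition state is central; the per cent of the stretch says where it lies on the way, which is another measure.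

And do N6-C9 and O7-C3 change together or one after the other? The blind forecast that O7-C3 would change before N6-C9 along the path holds: along the path N6-C9 lags behind O7-C3. Bond by bond, O7-C3 has made half of its change by 34% of the stretch of the path in which the bonds change, and N6-C9 has made half of its change by 57% of that stretch.

Now the height of the climb. The better basis set on the same geometry gives a barrier of 36.2 kcal/mol at ωB97M-V/def2-TZVP//B3LYP-D3(BJ)/def2-SVP in the gas phase, in electronic energy, above the minimum at the reactant end of the path. The geometry's own level gives a barrier of 29.9 kcal/mol at B3LYP-D3(BJ)/def2-SVP in the gas phase, in electronic energy, above the minimum at the reactant end of the path. The blind forecast of 28.0 kcal/mol for the barrier in electronic energy above the minimum at the reactant end of the path at B3LYP-D3(BJ)/def2-SVP in the gas phase proved 1.9 kcal/mol too low, which counts as a hit.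

Then N6-C9 and O7-C3 once more: the point at 96% of the stretch of the path in which the bonds change has an electronic energy at B3LYP-D3(BJ)/def2-SVP in the gas phase of 6.2 kcal/mol above the minimum at the reactant end of the path, with 1.55 Å for N6-C9 (bond order 0.89), 2.47 Å for O7-C3 (0.03). At 96% of that stretch the path is not yet at its end: the energy there lies 25.2 kcal/mol above the minimum at the product end of the path. The calculation finds a -19.0 kcal/mol reaction energy at B3LYP-D3(BJ)/def2-SVP in the gas phase, in electronic energy, between the minima at the two ends of the path.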